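How does this ring hand two of its hydrogens to the alkyne, and how high is the barrier on the way?

Let us start from the drawing: `CC(=O)OC[C:7]1=[CH:11][CH:6]=[C:8](C)[CH2:9][CH2:10]1.Cl[C:12]#[CH:13]>>CC(=O)OC[c:7]1[cH:11][cH:6][c:8](C)[cH:9][cH:10]1.Cl[CH:12]=[CH2:13]`. The ring has six members. C7 carries a methylene group that bears the ester group, and C8 carries a methyl group. C10 sits next to C7, C9 sits next to C8, and the single bond C9-C10 joins those two carbons. Each of them carries two hydrogens: H9 is one of the pair on C9, and H10 is one of the pair on C10. The ring's two double bonds are drawn as C7-C11 and C6-C8, with the single bond C11-C6 between them. On the alkyne, C12 bears the chlorine and C13 bears a hydrogen.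

As drawn, from left to right, this step is a transfer of two hydrogens from a cyclohexadiene to an alkyne, drawn as one step.

Now read the arrow. H9-C13 and H10-C12 form, while H9-C9 and C10-H10 break. So H9 leaves C9 and ends up on C13, and H10 leaves C10 and ends up on C12. On the right the ring is drawn as a benzene ring with the same two groups on C7 and C8, and C12 and C13 are joined in an alkene that keeps its chlorine on C12.

With that read, we can walk the path from the reactant end. Two conventions hold from here on. What follows is electronic energy at B3LYP-D3(BJ)/def2-SVP in the gas phase, with each barrier counted from the complex of the two partners, wherever nothing else is named. Bond orders are Wiberg bond orders in the IAO basis.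

Where does the transition state lie? The transition state comes at 46% of the stretch of the path in which the bonds change. Look at H9 and H10 there: the point at 46% of the stretch of the path in which the bonds change has an electronic energy at B3LYP-D3(BJ)/def2-SVP in the gas phase of 28.2 kcal/mol above the complex of the two partners, with 1.57 Å for H9-C13 (bond order 0.27), 1.53 Å for H10-C12 (0.29), 1.23 Å for H9-C9 (0.64), 1.23 Å for C10-H10 (0.63). The height you asked about comes out in the calculation as a 28.2 kcal/mol barrier at B3LYP-D3(BJ)/def2-SVP in the gas phase, in electronic energy, above the complex of the two partners. Beside it stands a 37.6 kcal/mol barrier at ωB97M-V/def2-TZVP//B3LYP-D3(BJ)/def2-SVP in the gas phase, in electronic energy, above the complex of the two partners.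

How far have the four forming and breaking bonds come at that saddle point? Early or late is judged here by the bond orders: on average the four forming and breaking bonds have come 31% of their way at the transition state (early under 40%, late over 60%), which makes it early; the place on the way, in per cent of the stretch, is a second measure.

Do the hydrogens go one after the other, or do the bonds change in pairs? Along the path C10-H10 and H9-C9 change together, and along the path H10-C12 and H9-C13 change together. The path has a single stage.

Now turn to C13 and C12, the two carbons that receive H9 and H10: the point at 74% of the stretch of the path in which the bonds change has an electronic energy at B3LYP-D3(BJ)/def2-SVP in the gas phase of 8.6 kcal/mol below the complex of the two partners, with 1.11 Å for H9-C13 (bond order 0.82), 1.10 Å for H10-C12 (0.81), 1.69 Å for H9-C9 (0.11), 1.64 Å for C10-H10 (0.12).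

From the point at 74% of that stretch the energy has 49.5 kcal/mol yet to fall to the minimum at the product end of the path. The step carries a -58.1 kcal/mol reaction energy at B3LYP-D3(BJ)/def2-SVP in the gas phase, in electronic energy, between the minima at the two ends of the path.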